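`c1cc([C@@H:7]([CH:9]=[CH2:2])[O:1][C:4]#[N:6])ccn1`

The bonds of this step change in a ring of six reacting atoms at the saddle point, namely O1, C4, N6, C2, C9 and C7, in the reaction `c1cc([C@@H:7]([CH:9]=[CH2:2])[O:1][C:4]#[N:6])ccn1>>c1cc(/[CH:7]=[CH:9]\[CH2:2][N:6]=[C:4]=[O:1])ccn1`. As drawn, from left to right, this step is a [3,3]-sigmatropic rearrangement of an allylic cyanate or thiocyanate to an isocyanate or isothiocyanate. The reactant, `[CH2:2]=[CH:9][C@@H:7]([O:1][C:4]#[N:6])c1ccncc1`, is built on a pyridine ring whose ring nitrogen stands opposite the ring carbon that carries the side chain. That ring carbon is bonded to C7, a stereocentre that also bears one hydrogen, the oxygen O1 and a vinyl group made of C9 and C2. C9 is the inner carbon of the vinyl group and bears one hydrogen, and C2 is its methylene end. O1 links C7 to C4, the carbon of a cyano group whose nitrogen is N6. C4 and N6 share a triple bond, and N6 carries no substituent. The chain of reacting atoms runs from N6 through C4, O1, C7 and C9 to C2, and its two ends are N6 and C2. One bond forms and one breaks: N6-C2 is the new bond, and O1-C7 is lost. C4-O1 rises to a double bond, and C7-C9 rises to a double bond. N6-C4 drops from a triple to a double bond, and C9-C2 drops to a single bond. What is new in the product, `[O:1]=[C:4]=[N:6][CH2:2]/[CH:9]=[CH:7]\c1ccncc1`, is an isocyanate group attached through N6 to the methylene carbon C2, and an alkene between C7 and C9, across which the pyridine ring and C2 stand cis as drawn. C7 now bears the pyridine ring, one hydrogen and C9, and it is no longer a stereocentre. O1 is now terminal, bonded to C4 alone. B3LYP-D3(BJ)/def2-SVP, gas phase, for energies, geometries and harmonic frequencies alike; in this class one molecule passes through the saddle point, and both barriers count from the reactant at its lowest located minimum. The energy that vibrations keep at absolute zero, the zero-point energy, differs between starting point and saddle point: that difference is added. This reaction's barrier: 13.0 kcal/mol in electronic energy, 12.3 kcal/mol with zero-point energy; the correction is -0.7 kcal/mol. In the 168 reactions counted for this class the median correction is -0.9 kcal/mol, four in five from -1.4 kcal/mol to -0.6 kcal/mol. For a further reaction of the class: its electronic barrier less 0.9 kcal/mol, margin 0.5 kcal/mol: enough in at least four of five counted reactions. Here: 13.0 kcal/mol less 0.9 kcal/mol leaves 12.1 kcal/mol, against 12.3 kcal/mol computed: 0.2 kcal/mol apart, inside the margin.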